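How high is the barrier of this step, when one saddle point can be quoted as several different numbers?

Look first at what the drawing shows: `C[CH:1]=[N+:7]=[N-:6].CC(C)C[C:5]#[CH:9]>>CC(C)C[C:5]1=[CH:9][N:6]=[N:7][C@H:1]1C`. C1 carries a methyl group and a hydrogen, and it is joined to N7, the middle nitrogen of the diazo unit, with N6 at the end. C5 carries an isobutyl group, and C9 carries a hydrogen. Two bonds form, C1-C5 and N6-C9. The product is a ring of five atoms: C1, C5, C9, N6 and N7. The methyl group stays on C1, which is now a ring carbon, and the isobutyl group stays on C5.

As drawn, from left to right, this step is a 1,3-dipolar cycloaddition of a diazo compound to an alkyne.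

The forecaster reasoned that simple alkyl groups would activate neither partner strongly. The forecaster thought the methyl group on C1 would make the diazo compound a somewhat better nucleophile. It thought the isobutyl group would be an inert spectator that made the alkyne slightly less electrophilic. The forecaster reasoned that an alkyne would react less readily than an alkene because its triple bond would be interrupted. It expected a barrier somewhat above that of an activated alkene. The forecaster reasoned that the ring with its saturated C1 should release less energy than a ring that reached a pyrazole directly. It reasoned that the high-energy diazo group should still carry the step downhill.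

For the numbers that follow, unless something else is named, an energy here is an electronic energy at ωB97M-V/def2-TZVP on geometries from B3LYP-D3(BJ)/def2-SVP in the gas phase and a barrier is counted from the separated molecules. The calculation gives a barrier of 16.0 kcal/mol at ωB97M-V/def2-TZVP//B3LYP-D3(BJ)/def2-SVP in the gas phase, in electronic energy, above the separated molecules. The blind forecast of 18.0 kcal/mol for the barrier in electronic energy above the separated molecules at ωB97M-V/def2-TZVP//B3LYP-D3(BJ)/def2-SVP in the gas phase was 2.0 kcal/mol too high, which counts as a hit.

That is the bare electronic energy, the start of our walk through the kinds of energy. The zero-point correction brings us to a barrier of 17.1 kcal/mol at ωB97M-V/def2-TZVP//B3LYP-D3(BJ)/def2-SVP in the gas phase, in electronic energy with zero-point energy, above the separated molecules.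

The enthalpy of activation is the enthalpy of the saddle point minus the enthalpy of the separated molecules. For this quantity the saddle point stands at a barrier of 16.5 kcal/mol at ωB97M-V/def2-TZVP//B3LYP-D3(BJ)/def2-SVP in the gas phase, in enthalpy, above the separated molecules. On the geometry's own level, going from electronic energy to enthalpy at B3LYP-D3(BJ)/def2-SVP in the gas phase moves the barrier, counted from the separated molecules, by 0.5 kcal/mol: the two values count as about the same.

Free energy is the next kind, and here the calculation arrives at a barrier of 29.3 kcal/mol at ωB97M-V/def2-TZVP//B3LYP-D3(BJ)/def2-SVP in the gas phase, in free energy (harmonic, 1 atm), above the separated molecules. Treating the low modes differently leads to a barrier of 29.9 kcal/mol at ωB97M-V/def2-TZVP//B3LYP-D3(BJ)/def2-SVP in the gas phase, in free energy (low modes after Grimme, 1 atm), above the separated molecules. With the standard state changed, the harmonic value becomes a barrier of 27.4 kcal/mol at ωB97M-V/def2-TZVP//B3LYP-D3(BJ)/def2-SVP in the gas phase, in free energy (harmonic, 1 M), above the separated molecules. The value with the treated low modes on that standard state is a barrier of 28.0 kcal/mol at ωB97M-V/def2-TZVP//B3LYP-D3(BJ)/def2-SVP in the gas phase, in free energy (low modes after Grimme, 1 M), above the separated molecules.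

Now keep the structures and change the method alone: with the saddle point and the minima on both sides kept as optimised at B3LYP-D3(BJ)/def2-SVP, the barrier in electronic energy above the separated molecules in the gas phase comes to 13.0 kcal/mol at B3LYP-D3(BJ)/def2-SVP, 17.9 kcal/mol at B3LYP/6-31G(d), 15.0 kcal/mol at B3LYP-D3(BJ)/def2-TZVP, 13.8 kcal/mol at PBE0-D3(BJ)/def2-TZVP and 16.0 kcal/mol at ωB97M-V/def2-TZVP. Three of these can be set against the geometry's own level. In electronic energy in the gas phase, the change from B3LYP-D3(BJ)/def2-SVP to B3LYP/6-31G(d)//B3LYP-D3(BJ)/def2-SVP raises the barrier, counted from the separated molecules, by 4.9 kcal/mol. Likewise, in electronic energy in the gas phase, the change from B3LYP-D3(BJ)/def2-SVP to B3LYP-D3(BJ)/def2-TZVP//B3LYP-D3(BJ)/def2-SVP raises the barrier, counted from the separated molecules, by 2.0 kcal/mol. Finally, in electronic energy in the gas phase, the change from B3LYP-D3(BJ)/def2-SVP to PBE0-D3(BJ)/def2-TZVP//B3LYP-D3(BJ)/def2-SVP moves the barrier, counted from the separated molecules, by 0.8 kcal/mol: the two values count as about the same.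

What remains is where the step leads. The step has a reaction energy of -54.7 kcal/mol at ωB97M-V/def2-TZVP//B3LYP-D3(BJ)/def2-SVP in the gas phase, in electronic energy, between the minima at the two ends of the path. It also has a reaction energy of -58.3 kcal/mol at ωB97M-V/def2-TZVP//B3LYP-D3(BJ)/def2-SVP in the gas phase, in electronic energy, between the separate, relaxed molecules of the two sides. The geometry's own level gives a reaction energy of -51.1 kcal/mol at B3LYP-D3(BJ)/def2-SVP in the gas phase, in electronic energy, between the minima at the two ends of the path. Concerning the reaction energy, the blind forecast of -40.0 kcal/mol for the reaction energy in electronic energy between the separate, relaxed molecules of the two sides at ωB97M-V/def2-TZVP//B3LYP-D3(BJ)/def2-SVP in the gas phase was 18.3 kcal/mol too high.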